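Seeing `c1cc(cc2c1cccc2)-c1cc2cc(CNC[C@H](C)[C@:8]([NH+:10]3CCCC3)([O-:6])OCC(F)(F)F)sc2cc1.c1c[c:11](=[O:9])[nH:1]cc1>>c12c(ccc(-c3ccc4sc(cc4c3)CNC[C@@H]([C@@:8]([N:10]3CCCC3)(OCC(F)(F)F)[OH:6])C)c1)cccc2.c1[n:1][c:11]([OH:9])ccc1`, the forecaster thought of the pyridone as a catalyst working on two sites at once. The change drawn is a proton relay by way of 2-pyridone which converts a zwitterionic tetrahedral adduct into the neutral one. In the substrate, C8 carries O6 with a formal negative charge, the trifluoroethoxy group and N10, the pyrrolidine nitrogen, which bears H10 and a formal positive charge. The pyridone holds H1 on N1 and has O9 as the carbonyl oxygen on C11. The bonds that must form are O6-H1 and H10-O9, and those that must break are N10-H10 and N1-H1. In the products O6 is a hydroxyl oxygen on C8 and N10 is neutral. The partner is now the hydroxypyridine, with the former H10 on O9 and no hydrogen on N1.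

The forecaster reasoned that in the gas phase the charge separation around C8 would be very poorly stabilised. It expected the alkoxide oxygen to remain a strong base and the ammonium to be a good donor toward O9. Neutralising the two charges should release a great deal of energy, even after paying for what the forecaster mistook for the less favoured tautomer (in the gas phase the hydroxypyridine is slightly more stable than the pyridone). The forecaster concluded that the barrier should be low because the reacting hydrogens would be pre-organised and the heavy atoms would need little reorganisation. It expected N1-H1 to be well stretched at the transition state because the alkoxide oxygen would pull hardest. It thought that N10-H10 would lengthen less but clearly beyond a normal bond of its kind, drawn on by developing anion character in the pyridone.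

The source of both energies and geometries is a neural network potential named OrbMol v2. Gas-phase electronic energy is meant, measured from the path's first minimum; at the start of the path the molecules lie together as a single complex. For the step as a whole the computation yields a -4.0 kcal/mol reaction energy, from one end of the path to the other, with the products still together as one complex. The step itself has a barrier of 5.2 kcal/mol. The blind guess of 4.0 kcal/mol for the barrier came out 1.2 kcal/mol too low. The start is one located arrangement of the partners, in one conformer, which need not be the lowest.

The new bonds to hydrogen come next. The optimised structure shows O6-H1 at 1.15 Å at the transition state and H10-O9 at 1.45 Å at the saddle. Beside these stand O6-H1 at 0.99 Å at the product end and H10-O9 at 1.00 Å at the path's product end. The bond orders are Wiberg's, taken from GFN2-xTB. For the forming pair the calculation reports an O6-H1 bond order of 0.50 at the saddle and an H10-O9 bond order of 0.23. The breaking pair stands at an N10-H10 bond order of 0.66 and an N1-H1 bond order of 0.36. The two carbon-oxygen bonds show a C8-O6 bond order of 1.12 and an O9-C11 bond order of 1.37.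

Now the proton on the pyrrolidine nitrogen. The computation returns an N10-H10 length of 1.04 Å at the reactant end of the path and N10-H10 at 1.12 Å in the transition structure. The guess of 1.15 Å for N10-H10 lay 0.03 Å too long. The ring nitrogen of the pyridone holds the other proton, and its bond appears as N1-H1 at 1.05 Å at the path's reactant end and N1-H1 at 1.35 Å at the transition state. The forecast of 1.30 Å for N1-H1 came out 0.05 Å too short. The potential was built to copy ωB97M-V in def2-TZVPD. The energy of the saddle point was lowered by three tenths of a kcal/mol, a correction fitted to DFT on like steps. Zero-point energy is left out of the electronic energies, while a hydrogen moves in this step.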